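Which groups sit on the reacting atoms of `[N-:4]=[N+:2]=[O:3].CC(=O)OC[C:7]1=[CH:1]CCC1>>CC(=O)OC[C@:7]12CCC[C@H:1]1[O:3][N:2]=[N:4]2`? C7 carries the acetoxymethyl group, C1 carries one hydrogen, and the two atoms share the double bond of a five-membered ring. In the other partner, `[N-:4]=[N+:2]=[O:3]`, the central nitrogen N2 stands between the terminal nitrogen N4 and the oxygen O3. The drawn product answers what has to change: O3-C1 forms, N4-C7 forms, C1-C7 drops to a single bond, and O3-N2 drops to a single bond. A second five-membered ring closes through O3, N2, N4, C7 and C1.

As drawn, from left to right, this step is a 1,3-dipolar cycloaddition of nitrous oxide to an alkene.

What can be said about the climb before any number exists? The forecaster reasoned that nitrous oxide was a poor dipole. The forecaster argued that its frontier orbitals lay far from those of an ordinary alkene. It reasoned that the linear molecule would have to bend before any bonding repaid the cost. The forecaster thought that the acetoxymethyl group would give little electronic acceleration. The forecaster concluded that the climb would exceed that of a good dipole.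

And the overall energy change? Two new sigma bonds in place of two pi bonds should release energy. The forecaster argued that a weak nitrogen-oxygen single bond and an azo unit in the fused ring would erode that gain. It reasoned that the dipole's loss of its delocalized linear arrangement would erode it further.

What must be fixed before a number means anything is the convention: barriers are counted from the separated molecules; unless something else is named they are given in electronic energy, in the gas phase, at ωB97M-V/def2-TZVP//B3LYP-D3(BJ)/def2-SVP. For the saddle point of this step, the calculation gives a barrier of 25.5 kcal/mol in electronic energy above the separated molecules at ωB97M-V/def2-TZVP//B3LYP-D3(BJ)/def2-SVP in the gas phase. The blind forecast of 27.0 kcal/mol for the barrier in electronic energy above the separated molecules at ωB97M-V/def2-TZVP//B3LYP-D3(BJ)/def2-SVP in the gas phase was 1.5 kcal/mol too high, which counts as a hit.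

Is bare electronic energy the right quantity to quote? With zero-point energy, the calculation has a barrier of 26.4 kcal/mol in electronic energy with zero-point energy above the separated molecules at ωB97M-V/def2-TZVP//B3LYP-D3(BJ)/def2-SVP in the gas phase. Enthalpy is the next question: going from electronic energy to enthalpy at B3LYP-D3(BJ)/def2-SVP in the gas phase moves the barrier, counted from the separated molecules, by 0.1 kcal/mol, which counts as about the same. What of free energy? The answer stands at a barrier of 37.9 kcal/mol in free energy (harmonic, 1 atm) above the separated molecules at ωB97M-V/def2-TZVP//B3LYP-D3(BJ)/def2-SVP in the gas phase. Going from electronic energy to free energy (harmonic, 1 atm) at B3LYP-D3(BJ)/def2-SVP in the gas phase raises the barrier, counted from the separated molecules, by 12.4 kcal/mol. A separate treatment of the low modes yields a barrier of 38.0 kcal/mol in free energy (low modes after Grimme, 1 atm) above the separated molecules at ωB97M-V/def2-TZVP//B3LYP-D3(BJ)/def2-SVP in the gas phase.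

One choice is still open. The standard state of a free energy for dissolved molecules is a fixed reference concentration in place of a fixed gas pressure. On that reference stands a barrier of 36.0 kcal/mol in free energy (harmonic, 1 M) above the separated molecules at ωB97M-V/def2-TZVP//B3LYP-D3(BJ)/def2-SVP in the gas phase. With the low modes treated separately as well, the figure is a barrier of 36.1 kcal/mol in free energy (low modes after Grimme, 1 M) above the separated molecules at ωB97M-V/def2-TZVP//B3LYP-D3(BJ)/def2-SVP in the gas phase.

Where does the step lead? The path ends with a reaction energy in electronic energy between the minima at the two ends of the path at B3LYP-D3(BJ)/def2-SVP in the gas phase that comes to -8.1 kcal/mol. The path also has a reaction energy in electronic energy between the minima at the two ends of the path at ωB97M-V/def2-TZVP//B3LYP-D3(BJ)/def2-SVP in the gas phase that comes to -13.4 kcal/mol. The two sides yield a reaction energy in electronic energy between the separate, relaxed molecules of the two sides at ωB97M-V/def2-TZVP//B3LYP-D3(BJ)/def2-SVP in the gas phase that comes to -16.5 kcal/mol. The blind forecast of -14.0 kcal/mol for the reaction energy in electronic energy between the separate, relaxed molecules of the two sides at ωB97M-V/def2-TZVP//B3LYP-D3(BJ)/def2-SVP in the gas phase was 2.5 kcal/mol too high.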